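The question: how far along its path does the saddle point of this step lie, and does the step go with its class? The answer starts with the groups at the reacting atoms. In `CC(=O)[N-:3][N+:4](C)=[CH2:2]`, N3 bears an acetyl group and a formal negative charge. Its neighbour N4 bears a methyl group and a formal positive charge. C2 is a methylene end, doubly bonded to N4 and carrying two hydrogens. The formal charges of this molecule cancel, and a single bond joins the two nitrogens. In `CS[C:5]#[CH:1]`, C5 bears a methylthio group through its sulfur, and C1 is the terminal carbon of the triple bond, carrying one hydrogen. This molecule has no formal charges. Set side by side, the step reads `CC(=O)[N-:3][N+:4](C)=[CH2:2].CS[C:5]#[CH:1]>>CS[C:5]1=[CH:1][CH2:2][N:4](C)[N:3]1C(C)=O`. As drawn, from left to right, this step is a 1,3-dipolar cycloaddition of an azomethine imine to an alkyne.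

Now the account of the bonds. The chain of C2, N4 and N3 has two ends, and each of them meets one end of the alkyne. The methylene end C2 meets C1, the carbon with the hydrogen, and the new bond C2-C1 forms. The acetyl-bearing N3 meets C5, the carbon with the methylthio group, and the new bond N3-C5 forms. Two bonds form and no bond breaks. C2-N4 drops to a single bond, and C1-C5 drops to a double bond. N3 and N4 lose their formal charges, so the product carries none.

The product `CS[C:5]1=[CH:1][CH2:2][N:4](C)[N:3]1C(C)=O` is drawn with one five-membered ring, and its two nitrogens are neighbours in that ring. Going round it, the atoms run C5, C1, C2, N4, N3 and back to C5. Every group stays on the atom that bore it: the methylthio group on C5, the hydrogen on C1, the two hydrogens on C2, the methyl group on N4 and the acetyl group on N3. The double bond of the ring lies between C1 and C5, with the methylthio group on one of its carbons and N3 attached to that same carbon.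

How far a bond has come means the share that it has made of its change in Wiberg bond order between the path's two ends; energies are electronic, at B3LYP-D3(BJ)/def2-SVP, in the gas phase, counted from the complex of the two partners. 9.9 kcal/mol is the barrier, -51.1 kcal/mol the reaction energy. The saddle point in numbers: C2-C1 2.09 Å (bond order 0.37) and N3-C5 2.76 Å (bond order 0.13). The 57 steps of its class, computed alike, have a median of 24% for how far the two forming bonds have come at the saddle point, and eight of ten lie between 23% and 26%; here it is 24% on the mean: this step lies at that median. Up to a reaction energy of -58.7 kcal/mol, their median, these steps make up the more downhill half, with saddle points at a median of 24%; the other half at 25%: in this class the two halves do not part clearly; this step is of the less downhill half. Three classes, computed alike and ordered by their median reaction energies, each with that median and, behind it, the median of how far the bonds have come at its saddle points: this step's own class, 57 steps: -58.7 kcal/mol, 24%; 415 steps of the kind a 1,3-dipolar cycloaddition of a nitrone to an alkene: -20.9 kcal/mol, 39%; 158 steps of the kind a loss of carbon monoxide from a furan-2,3-dione to an alpha-oxoketene: +18.8 kcal/mol, 69%.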